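The bonds to make in `C[c:4]1o[c:3](C)[cH:7][cH:8]1.CCC[CH:6]=[O:2]>>CCC[C@H:6]1[C@:4]2(C)O[C@@:3](C)([CH:7]=[CH:8]2)[O:2]1` are C4-C6 and C3-O2. I write them down and commit to them. No atom leaves either molecule.

The step drawn here, read from left to right, is a hetero-Diels-Alder reaction of a diene with a heterodienophile.

Now I read the partners. `C[c:4]1[cH:8][cH:7][c:3](C)o1` has a five-membered ring of C4, C8, C7, C3 and one oxygen. C3 and C4 each carry a methyl group, and each is bonded to the ring oxygen. In the drawn ring, C4-C8 and C7-C3 are double and C8-C7 is single. `CCC[CH:6]=[O:2]` has C6 double-bonded to O2, and C6 carries a propyl group and a hydrogen.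

Next I do the bookkeeping. C4-C6 forms. C3-O2 forms. C6-O2 drops to a single bond. C4-C8 drops to a single bond, and C7-C3 does too. C8-C7 rises to a double bond. That leaves `CCC[C@@H:6]1[O:2][C@:3]2(C)[CH:7]=[CH:8][C@@:4]1(C)O2`, where three bridges link C3 and C4: the old ring oxygen, the pair C7 and C8, and the pair O2 and C6.

At the saddle point the reacting atoms form a ring of six atoms. Its shape is endo, with propyl as the reference group. This saddle point and the minima on both sides were optimised at B3LYP-D3(BJ)/def2-SVP. The other levels are single points on those geometries.

So I have my questions. How high is the barrier at the geometry's own level? How high is it at M06-2X/6-311+G(d,p)? And at PBE0-D3(BJ)/def2-SVP?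

Energies are given in electronic energy at B3LYP-D3(BJ)/def2-SVP in the gas phase and a barrier is counted from the separated molecules, unless something else is named.

I start with the level that found the geometry. The calculation gives a barrier of 21.6 kcal/mol at B3LYP-D3(BJ)/def2-SVP in the gas phase, in electronic energy, above the separated molecules. Next comes a barrier of 22.8 kcal/mol at M06-2X/6-311+G(d,p)//B3LYP-D3(BJ)/def2-SVP in the gas phase, in electronic energy, above the separated molecules. The third level yields a barrier of 18.2 kcal/mol at PBE0-D3(BJ)/def2-SVP//B3LYP-D3(BJ)/def2-SVP in the gas phase, in electronic energy, above the separated molecules.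

Now I turn to the far end of the path. Where does the product lie against the two reactants at each level?

I begin again with the geometry's own level, which has a reaction energy of 4.8 kcal/mol at B3LYP-D3(BJ)/def2-SVP in the gas phase, in electronic energy, between the separate, relaxed molecules of the two sides. The second level has a reaction energy of 0.4 kcal/mol at M06-2X/6-311+G(d,p)//B3LYP-D3(BJ)/def2-SVP in the gas phase, in electronic energy, between the separate, relaxed molecules of the two sides. The third level has a reaction energy of -2.5 kcal/mol at PBE0-D3(BJ)/def2-SVP//B3LYP-D3(BJ)/def2-SVP in the gas phase, in electronic energy, between the separate, relaxed molecules of the two sides.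

One question remains. What separates each barrier from the one at the geometry's own level? I keep the same order of levels.

From B3LYP-D3(BJ)/def2-SVP to M06-2X/6-311+G(d,p)//B3LYP-D3(BJ)/def2-SVP the barrier, counted from the separated molecules, rises by 1.2 kcal/mol; both barriers are in electronic energy in the gas phase.

From B3LYP-D3(BJ)/def2-SVP to PBE0-D3(BJ)/def2-SVP//B3LYP-D3(BJ)/def2-SVP the barrier, counted from the separated molecules, falls by 3.4 kcal/mol; both barriers are in electronic energy in the gas phase.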